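What stands on the atoms that react? The reaction as drawn is `Cl[C@@H]([CH:5]=[O:8])[C@@H](O)[C@@H]([C@H](O)CO)O.CC1=C(C)S[C:2]N1C.CO>>[C@H]([C@H](O)[C@H]([C@@H:5]([O-:8])[c:2]1sc(C)c(C)[n+]1C)Cl)([C@H](O)CO)O.CO`. The change drawn is an addition of an N-heterocyclic carbene to an aldehyde, with methanol beside the oxygen.

C5 is the aldehyde carbon, double bonded to O8 and carrying one hydrogen. The carbon next to it bears the chlorine, and beyond that runs a chain with four hydroxyl groups. C2 sits in a five-membered ring between sulfur and a nitrogen with a methyl group, and the other two ring carbons each carry a methyl group. Between the two sides, C5-C2 forms and O8-C5 drops to a single bond. The product as drawn has a negative charge on O8 and a positive charge on the ring nitrogen.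

What should one expect from these structures alone? The forecaster saw the drawings, the bonds that change, the method and the questions, and no number. The forecaster reasoned that separating charge would be costly in the gas phase. The chlorine next to C5 should make the aldehyde more electrophilic and should help to carry the negative charge on O8. The thiazolylidene should be a good nucleophile. The forecaster expected the product to lie not strongly below the reactants in the gas phase, and it reasoned that the transition state should be fairly central to somewhat late.

Those are claims, and each needs a number. The geometry comes first. The Wiberg bond orders are those of GFN2-xTB. How far apart do C5 and C2 stand at the transition state? The calculation finds C5-C2 at 2.35 Å at the saddle, beside a C5-C2 bond order of 0.24. What of the carbonyl there? The computed structure shows an O8-C5 bond order of 1.69. For comparison, the new bond appears with C5-C2 at 1.52 Å at the product end. By these measures, the transition state comes earlier than the forecaster expected. On the carbon-carbon distance, the blind guess of 2.05 Å for C5-C2 in the transition structure ended up 0.30 Å too short.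

How high is the barrier, then? A neural network potential named OrbMol v2 produced the coordinates and energies. The potential approximates ωB97M-V/def2-TZVPD. A small network trained on related steps at the potential's target DFT level corrected the electronic energies. For the energies, gas-phase electronic energy is meant, counted from the path's first minimum; in that minimum the molecules form a single complex. The step needs a barrier that comes to 1.1 kcal/mol. The blind guess of 9.0 kcal/mol for the barrier lay 7.9 kcal/mol too high. One question remains: what does the step yield in energy? The answer is a reaction energy of -17.8 kcal/mol from the first minimum to the last, the products lying together as one complex. At this level, and counted from that first minimum, the product lies lower than the forecaster expected. The barrier starts from a single arrangement and conformer of the partners, and a lower one may exist. A hydrogen bond that is not drawn joins a hydroxyl hydrogen of the methanol to O8 at all three points. A hydrogen bond that is not drawn joins a hydroxyl hydrogen to O8 at all three points. One barrier of the step, forward or back, lies near the method's error.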